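A: How high is the barrier for this amide?

B: Read the drawing first: `c1[c:5]([C:1]([NH:3][c:7]2[cH:2]c3c(cc2Br)C(CCC3(C)C)(C)C)=[O:6])ccc(c1)C(O)=O`. The moving part is C1-N3, which joins the carbonyl carbon to the amide nitrogen. The carbonyl carbon carries the ring with the acid group, and the nitrogen carries the bromine-bearing ring, fused to a saturated ring with methyl groups. No bond forms or breaks: this is a rotation about the bond from carbon to nitrogen in an N-aryl amide.

A: Where do the figures come from?

B: Energies and geometries rest on OrbMol v2, which is a neural network potential.

A: Tell me the forecast before the figures.

B: The forecaster took the first minimum as the usual trans secondary amide, with C7 on the oxygen side, the bromine-bearing ring lying almost flat, the hydrogen on C2 near O6 and the bromine beside H3 in a weak attractive contact. The forecaster reasoned that turning about C1-N3 broke the overlap between the nitrogen lone pair and the carbonyl, an overlap already weakened by leakage into the aryl ring and by the benzoyl ring competing as a donor. On that ground the forecaster put the barrier somewhat below that of a simple alkyl amide, with the lost bromine contact adding a little back. At the transition state the forecaster pictured nitrogen going pyramidal, its lone pair no longer donating, and C1-N3 stretching toward a single bond. The forecaster saw the second minimum as the cis amide, its aryl rings forced to twist and stack face to face, giving up the flat arrangement and both contacts. Ring-ring attraction and dipole effects, in the forecaster's view, offset this only partly.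

A: And the calculation?

B: The measure is gas-phase electronic energy, from the first minimum. It gives a barrier of 14.3 kcal/mol. The barrier is that of one initial conformer. The guess for the barrier, 16.0 kcal/mol, ended up 1.7 kcal/mol too high. The end lies 1.6 kcal/mol above the start. For the end minus the start the guess stood at 4.5 kcal/mol, 2.9 kcal/mol too high. The path also carries a return barrier of 12.7 kcal/mol.

A: What happens at the axis?

B: At the saddle point C1-N3 measures 1.44 Å; it is 1.37 Å in the first minimum and 1.37 Å in the second minimum. For the axis at the transition state the guess, 1.44 Å, equals what was computed. In the first minimum the angle sum at N3 is 360°, at the saddle point about 340°, in the second minimum 360°.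

A: And the groups on nitrogen?

B: C7 and H3 trade places: C7 is on the side of O6 in the first minimum, H3 in the second minimum. The torsion O6-C1-N3-H3 is about 175° in the first minimum, 70° at the saddle and about 10° in the second minimum. At the transition state the torsion angle O6-C1-N3-C7 comes to -61°; it is about -5° in the first minimum and about -165° in the second minimum. At the transition state both groups on N3 lean toward O6, one on each face of the carbonyl plane.

A: Does anything else move?

B: A turn about C7-N3 comes with the motion. The tilt about C7-N3, counted from flat, reads about 35° at the transition state, against about 0° in the first minimum and about 40° in the second minimum. C1-C5 turns as well on the way. C1-C5 stands at 1.49 Å in the transition structure, against 1.50 Å in the first minimum and 1.50 Å in the second minimum. C1-O6 runs from 1.22 Å through 1.20 Å at the transition state to 1.21 Å.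

A: What stands behind these energies?

B: The potential was fitted to ωB97M-V/def2-TZVPD.

A: Was anything left open?

B: Just one of the two ways over the top was calculated.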